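On seeing `C[S@:2]([CH2:1][CH:9]=[CH2:4])=[N:8]S(=O)(=O)c1cccc(C#N)c1>>C[S:2][N:8](S(=O)(=O)c1cccc(C#N)c1)[CH2:4][CH:9]=[CH2:1]`, the forecaster pictured S2, C1, C9, C4 and N8 joined in one cyclic transition state.

As drawn, from left to right, this step is a [2,3] rearrangement of an allyl sulfilimine to an N-allyl sulfenamide.

I stay with the drawing for a moment and read it atom by atom. S2 bears a methyl group and the allyl chain, and a double bond joins it to N8. C1 is the methylene end bonded to S2. C9 is the middle carbon of the chain. C4 is the terminal alkene carbon in the reactant. N8 carries a sulfonyl group, and that group sits on a benzene ring with a cyano group in the meta position. Now the product side. N8 holds S2, the sulfonyl group and C4. S2 keeps its methyl group. So I commit to the bond changes: C1-S2 breaks and C4-N8 forms. C4-C9 and S2-N8 each drop to a single bond, and C9-C1 rises to a double bond.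

Next I follow the forecaster's reasoning on how hard this would be. The forecaster reasoned that the sulfonyl group would take electron density from N8. That loss should make nitrogen a poorer partner for C4 and should raise the barrier somewhat. The forecaster argued that the ylide-like polarization of the sulfur-nitrogen bond would pull the other way. Relief of that polarization should give a strong driving force. The forecaster weighed these two effects and guessed one figure for the electronic barrier.

Then the geometry, again in the forecaster's terms. The forecaster argued that the cyclic geometry would keep both partial bonds long and roughly balanced. The forecaster guessed a stretched length for C1-S2 and a length close to it for C4-N8. The forecaster concluded that the transition state would be central.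

I set those expectations aside now and go to the calculation, one item at a time.

The saddle point on this path has a single imaginary frequency of 230i cm-1. The path runs in one stage. C4-N8 makes up 61% of the stretching of the two forming and breaking bonds in the imaginary mode. C1-S2 makes up 39% of the stretching of the two forming and breaking bonds in the imaginary mode.

I take the breaking bond now. The optimised structure starts from a C1-S2 distance of 1.89 Å at the reactant end of the path. Next comes a C1-S2 distance of 2.41 Å at the transition state. The forecast of 2.30 Å for C1-S2 was 0.11 Å too short, which counts as a hit.

I turn to the forming bond. The calculation has a C4-N8 distance of 2.33 Å. The forecast of 2.20 Å for C4-N8 was 0.13 Å too short, which counts as a hit. The path ends with a C4-N8 distance of 1.47 Å at the product end of the path.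

Distances are one measure, and bond orders are another. Charges are IAO charges and bond orders are Wiberg bond orders in the IAO basis, at B3LYP-D3(BJ)/def2-SVP. For the forming and breaking bonds I read C4-N8 with a bond order of 0.29 at the transition state and C1-S2 with a bond order of 0.38. The allyl chain shows C9-C1 with a bond order of 1.43 and C4-C9 with a bond order of 1.53.

How far has each bond come? C4-N8 has covered 28% of the way to its product bond order. C1-S2 has covered 53% of the way to its product bond order. At the transition state, C1-S2 is further along than C4-N8. On average the two forming and breaking bonds stand at 41% of their change in bond order at the transition state. The blind forecast that the transition state would be central holds: the saddle point is central.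

That leaves the energies, and I need their convention first. Unless something else is named, an energy here is an electronic energy at ωB97M-V/def2-TZVP on geometries from B3LYP-D3(BJ)/def2-SVP in the gas phase and a barrier is counted from the reactant at its lowest located minimum. The two ends of the step come first, and the calculation gives a reaction energy that comes to -17.4 kcal/mol in electronic energy between the reactant and the product, each at its lowest located minimum at ωB97M-V/def2-TZVP//B3LYP-D3(BJ)/def2-SVP in the gas phase.

Last comes the climb itself, where the calculation arrives at a barrier that comes to 19.4 kcal/mol in electronic energy above the reactant at its lowest located minimum at ωB97M-V/def2-TZVP//B3LYP-D3(BJ)/def2-SVP in the gas phase. The blind forecast of 22.0 kcal/mol for the barrier in electronic energy above the reactant at its lowest located minimum at ωB97M-V/def2-TZVP//B3LYP-D3(BJ)/def2-SVP in the gas phase was 2.6 kcal/mol too high.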